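Two molecules meet, and they can meet in two orientations. One is the three-atom dipole `FC(F)(F)[C:9]#[N+:2][S-:3]`, a chain of C9, N2 and S3 with a trifluoromethyl group on C9. The other is the ketone `COC[C:6](c1ncco1)=[O:1]`, whose carbonyl carbon C6 bears a methoxymethyl group and an oxazole ring and is double-bonded to O1. Both ends of the dipole must find a partner in the carbonyl group, and the fork lies in which end goes to which atom.

Joining C6 to C9 and O1 to S3 gives the carbon to dipole carbon path, `FC(F)(F)[C:9]#[N+:2][S-:3].COC[C:6](c1ncco1)=[O:1]>>COC[C@@:6]1(c2ncco2)[C:9](C(F)(F)F)=[N:2][S:3][O:1]1`.

The carbon to dipole carbon path: this way round is one of two ways in which these two partners could add; calculation alone does not settle which way such partners take in an experiment.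

Joining C6 to S3 and O1 to C9 gives the carbon to dipole sulfur path, `FC(F)(F)[C:9]#[N+:2][S-:3].COC[C:6](c1ncco1)=[O:1]>>COC[C@:6]1(c2ncco2)[S:3][N:2]=[C:9](C(F)(F)F)[O:1]1`.

Each product as drawn holds a five-membered ring. Read around the ring, the one product runs C6, C9, N2, S3, O1 and the other C6, S3, N2, C9, O1. The two paths have much of their bookkeeping in common. The carbon-oxygen bond of the ketone drops to a single bond on both, and the bond between C9 and N2, triple in the drawn dipole, is double in both products. As drawn, C6 has three neighbours in the ketone and four in either product, and S3 has one neighbour in the dipole and two in either product. The difference lies in those new neighbours: S3 bears O1 in the one ring and C6 in the other, and C9 bears C6 in the one and O1 in the other.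

Three things are open. How far have the new bonds come at each transition state? What barrier does each path have? And in what do the two transition states differ?

The bonds come first. Charges are IAO charges and bond orders are Wiberg bond orders in the IAO basis, at B3LYP-D3(BJ)/def2-SVP. Start with the path that joins C6 to C9, and look at its two new bonds at the transition state. C9-C6 has made 44% of its change in bond order at the transition state of the carbon to dipole carbon path, and S3-O1 has made 37% of its change in bond order. The same question now goes to the path that joins C6 to S3. C9-O1 has made 28% of its change in bond order at the transition state of the carbon to dipole sulfur path, and S3-C6 has made 29% of its change in bond order.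

Now the heights of the two saddle points. Energies are given in electronic energy at ωB97M-V/def2-TZVP//B3LYP-D3(BJ)/def2-SVP in the gas phase, unless something else is named, and a barrier is counted from the separated molecules. The two paths can now stand side by side: going from the carbon to dipole carbon path to the carbon to dipole sulfur path lowers the barrier in electronic energy above the separated molecules at ωB97M-V/def2-TZVP//B3LYP-D3(BJ)/def2-SVP in the gas phase by 8.3 kcal/mol, from 12.9 kcal/mol to 4.6 kcal/mol. The carbon to dipole sulfur path is favoured over the carbon to dipole carbon path, of the paths computed.

What sets the two transition states apart? One question is where each stands along its own path. The transition state of the carbon to dipole carbon path is central, and the transition state of the carbon to dipole sulfur path is early. Next come the far ends of the paths, the two ring products as relaxed molecules. The reaction energy in electronic energy between the separate, relaxed molecules of the two sides at ωB97M-V/def2-TZVP//B3LYP-D3(BJ)/def2-SVP in the gas phase on the carbon to dipole carbon path, -35.3 kcal/mol, is higher than that on the carbon to dipole sulfur path, -46.4 kcal/mol. A second pair of barriers stands beside the pair above: the barrier in electronic energy above the separated molecules at B3LYP-D3(BJ)/def2-SVP in the gas phase on the carbon to dipole sulfur path, 1.1 kcal/mol, is lower than that on the carbon to dipole carbon path, 10.8 kcal/mol.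

Then the charges at the two saddle points, atom by atom. The sulfur end of the dipole comes in here, as S3 bonds to oxygen on one path and to carbon on the other. The charge on S3 at the transition state of the carbon to dipole sulfur path, 0.06 e, is more negative than that at the transition state of the carbon to dipole carbon path, 0.35 e. The ketone atoms carry charge too, and the calculation has O1 with a charge of -0.44 e at the transition state of the carbon to dipole carbon path beside C6 with a charge of 0.26 e. Across the fork stands O1 with a charge of -0.41 e at the transition state of the carbon to dipole sulfur path beside C6 with a charge of 0.29 e. Then comes the dipole carbon, bonded to the ketone carbon on one path and to the ketone oxygen on the other. The charge on C9 at the transition state of the carbon to dipole carbon path, 0.04 e, is more negative than that at the transition state of the carbon to dipole sulfur path, 0.15 e.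

Does the charge on C9 at the transition state go along with the barrier in this pair?

In this pair the lower barrier in electronic energy above the separated molecules at ωB97M-V/def2-TZVP//B3LYP-D3(BJ)/def2-SVP in the gas phase goes with the more positive charge on C9 at the transition state.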